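`CC(=O)[C@@]1(C)C[C@H:7]2[CH:9]=[N:6][C@:2]1(C)[N:8]=[N:4]2`

The bonds at stake, C2-N8 and N4-C7, stand in this reaction: `CC(=O)[C@@]1(C)C[C@H:7]2[CH:9]=[N:6][C@:2]1(C)[N:8]=[N:4]2>>CC(=O)[C@@]1(C)C[CH:7]=[CH:9][N:6]=[C:2]1C.[N:4]#[N:8]`. The step drawn here, read from left to right, is a retro-Diels-Alder loss of dinitrogen from the bicyclic adduct of an azine and an alkene. The reactant is a bicycle with C2 and C7 as its bridgeheads, and three bridges of two atoms each run between them. One bridge is the nitrogen pair N8 and N4, joined by a double bond. A second is C9 and N6, also joined by a double bond. The third is a methylene carbon on C7 and a quaternary carbon on C2, and that quaternary carbon carries a methyl group and an acetyl group. Both C2-N8 and N4-C7 break, and N8 and N4 leave as dinitrogen, with N8-N4 as its triple bond. The six-membered ring left behind has C2-N6 and C7-C9 as its new double bonds, and C9-N6 drops to a single bond. C2 now bears its methyl group, N6 and the quaternary carbon; C7 bears its hydrogen, C9 and the methylene carbon. On geometries from B3LYP-D3(BJ)/def2-SVP throughout: electronic energies in the gas phase, with barriers from the reactant at its lowest located minimum. +0.1 kcal/mol: by so much this step's barrier moves from B3LYP/def2-SVP, 6.8 kcal/mol, to B3LYP-D3(BJ)/def2-SVP, 6.9 kcal/mol. Of its class 376 steps are computed alike: for them that move has a median of +0.3 kcal/mol, and eight of ten lie between +0.1 kcal/mol and +0.6 kcal/mol: this step lies at the lower edge of that span. A small median move, +0.3 kcal/mol: the allowance is what to mind; for a next step of this class computed alike, add the class's median to its barrier at B3LYP/def2-SVP and allow 0.3 kcal/mol either way for the barrier at B3LYP-D3(BJ)/def2-SVP: in the class itself that held for eight of ten or more of the steps. Left as it stands, this step's 6.8 kcal/mol at B3LYP/def2-SVP lies 0.1 kcal/mol from its barrier at B3LYP-D3(BJ)/def2-SVP; adding the median gives 7.1 kcal/mol and leaves 0.2 kcal/mol: within the allowance; for this one step adding the median widens the miss. This step belongs to the 376 steps counted.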